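The forecaster was shown one step as drawn: `C/[C:9](N)=[CH:2]/[C:1](C)=[C:6](\C)N>>C[C:9]1(N)[CH:2]=[C:1](C)[C:6]1(C)N`. The forecaster thought of a thermal electrocyclic closure of a diene, with the two ends of the chain swinging toward each other.

What do the structures themselves say? The open chain runs C9, C2, C1, C6, with double bonds at C9-C2 and C6-C1. C9 and C6 each carry a methyl group and an amino group, C1 carries a methyl group, and C2 carries a hydrogen. C6-C9 forms and closes a four-membered ring of C9, C2, C1 and C6. C6-C1 and C9-C2 drop to single bonds, and C1-C2 rises to a double bond. No bond breaks.

How high should the climb be? The forecaster reasoned that a four-membered ring replacing a conjugated diene would make the closure uphill. It expected the two fully substituted ends to cost energy as they met. It also reasoned that the amino groups should favour the open, conjugated form. Two such groups at the two ends should offer no strong lowering, and the barrier should lie somewhat above that of a simple diene closure.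

What should the transition state look like? An uphill closure should give a structure closer to the four-membered ring than to the diene, so the forecaster judged that the transition state would be late. It expected the forming bond between the two ends to be partly made, at a distance shorter than an early approach would give.

How far apart do the two ends stand? The optimised structure has C6-C9 at 2.21 Å at the transition state. The forecast of 2.15 Å for C6-C9 was 0.06 Å too short, which counts as a hit. The closure ends with C6-C9 at 1.62 Å at the product end of the path.

What does the path cost? The level is ωB97M-V/def2-TZVP//B3LYP-D3(BJ)/def2-SVP in the gas phase and the energies are given in electronic energy, unless something else is named; a barrier is counted from the minimum at the reactant end of the path. In the calculation, the path has a single stage, and its saddle point has a single imaginary frequency of 352i cm-1. The climb comes out as a barrier in electronic energy above the minimum at the reactant end of the path at ωB97M-V/def2-TZVP//B3LYP-D3(BJ)/def2-SVP in the gas phase that comes to 46.4 kcal/mol. The blind forecast of 40.0 kcal/mol for the barrier in electronic energy above the minimum at the reactant end of the path at ωB97M-V/def2-TZVP//B3LYP-D3(BJ)/def2-SVP in the gas phase was 6.4 kcal/mol too low. For the whole step the calculation has a reaction energy in electronic energy between the minima at the two ends of the path at ωB97M-V/def2-TZVP//B3LYP-D3(BJ)/def2-SVP in the gas phase that comes to 13.5 kcal/mol.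

What happens to the electrons at the two ends? The bond orders are of Wiberg's kind, in the IAO basis and the charges are IAO charges, at B3LYP-D3(BJ)/def2-SVP. The calculation has C6 with a charge of 0.10 e at the reactant end of the path, then C6 with a charge of 0.11 e at the transition state. The other end of the chain has C9 with a charge of 0.12 e at the reactant end of the path, then C9 with a charge of 0.10 e at the transition state.

How far along the path does the saddle point stand? The new link shows a bond order of 0.42 for C6-C9, and C6-C9 has covered 45% of the way to its product bond order. The two outer bonds of the chain stand at a bond order of 1.21 for C6-C1 and a bond order of 1.25 for C9-C2. The central bond has a bond order of 1.57 for C1-C2. The blind forecast that the transition state would be late does not hold: the saddle point is central.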